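`C[c:4]1[n:1][n:8][n:7](-c2ccc(-c3ccccc3)cc2)[n:6]1`

On the board we have a five-membered ring of one carbon and four nitrogens. C4 carries the methyl group and N7 carries the biphenyl group. N6 stands between these two substituted atoms, while N1 and N8 are bonded to each other on the opposite side of the ring and bear no group. The step as drawn is `C[c:4]1[n:1][n:8][n:7](-c2ccc(-c3ccccc3)cc2)[n:6]1>>C[C:4]#[N+:6][N-:7]c1ccc(-c2ccccc2)cc1.[N:1]#[N:8]`. The step drawn here, read from left to right, is a loss of dinitrogen from a 2,5-disubstituted tetrazole to a nitrile imine. Two bonds break, C4-N1 and N7-N8. N1 and N8 leave as dinitrogen, while C4, N6 and N7 remain with their groups in the nitrile imine.

What should we anticipate before any number goes up on the board? From the structures one would expect the whole cost to lie in loosening the ring and building up the dipole, with the only payback to come from dinitrogen. The forecaster reasoned that the biphenyl group would help delocalise the lone pair developing on N7; it thought the ring would lose its stabilisation in any case. The forecaster thought N7-N8 the weaker of the two breaking bonds, and it reasoned that the aryl group would assist that cleavage. N7-N8 should therefore change first, with C4-N1 following. The forecaster reasoned that the release of dinitrogen would put the transition state at the centre of the path. It pictured a single transition state with no intermediate, in one continuous stage.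

Now we walk the path from the reactant end, and what follows is electronic energy at B3LYP-D3(BJ)/def2-SVP in the gas phase wherever nothing else is named, with each barrier counted from the minimum at the reactant end of the path. The charges are IAO charges and the bond orders are of Wiberg's kind, in the IAO basis. We put a finger on N7-N8 and C4-N1: at 26% of the stretch of the path in which the bonds change the electronic energy at B3LYP-D3(BJ)/def2-SVP in the gas phase is 27.5 kcal/mol above the minimum at the reactant end of the path, with C4-N1 at 1.40 Å (bond order 1.14), N7-N8 at 1.83 Å (0.71).

Do these two bonds change together or one after the other? The blind forecast that N7-N8 would change before C4-N1 along the path holds: along the path C4-N1 lags behind N7-N8. In numbers, N7-N8 reaches half of its change at 31% of the stretch of the path in which the bonds change, and C4-N1 reaches half of its change at 54% of that stretch.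

Where does the transition state lie? The transition state lies at 60% of that stretch. The blind forecast that the transition state would be central does not hold: judged by how far the bond changes have come, the transition state is late.

How high is the saddle point? The climb comes out as a barrier in electronic energy above the minimum at the reactant end of the path at B3LYP-D3(BJ)/def2-SVP in the gas phase that comes to 39.0 kcal/mol. Beside it stands a barrier in electronic energy above the minimum at the reactant end of the path at ωB97M-V/def2-TZVP//B3LYP-D3(BJ)/def2-SVP in the gas phase that comes to 46.9 kcal/mol. On the height, the blind forecast of 40.0 kcal/mol for the barrier in electronic energy above the minimum at the reactant end of the path at B3LYP-D3(BJ)/def2-SVP in the gas phase lies 1.0 kcal/mol over the calculated value and counts as a hit. As for the form of the path, the blind forecast that the path would run in one stage holds: the path has a single stage.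

We return to C4-N1 and N7-N8 on the other side of the saddle point: at 99% of the stretch of the path in which the bonds change the electronic energy at B3LYP-D3(BJ)/def2-SVP in the gas phase is 26.3 kcal/mol above the minimum at the reactant end of the path, with C4-N1 at 2.44 Å (bond order 0.07), N7-N8 at 2.50 Å (0.07). At 99% of that stretch the path is not yet at its end: the energy there lies 7.9 kcal/mol above the minimum at the product end of the path. The calculation finds a reaction energy in electronic energy between the minima at the two ends of the path at B3LYP-D3(BJ)/def2-SVP in the gas phase that comes to 18.4 kcal/mol.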